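`O=C[C:2]1([CH:5]=[O:1])C[CH2:9]1`

Three bonds have to break and one has to form. C5-H5, the bond from the formyl carbon to its hydrogen, breaks. C9-H9, on a ring methylene, breaks. C2-C5, which ties that formyl group to the quaternary ring carbon, breaks. H9-H5 forms. The reactant is `O=C[C:2]1([CH:5]=[O:1])C[CH2:9]1`, a three-membered carbon ring whose carbon C2 carries two formyl groups. Only one of these, C5 with O1 and H5, takes part. The other formyl group stays on C2 throughout.

What comes out can be read from the same labels. C5 and O1 leave as `[C-:5]#[O+:1]`, with C5-O1 rising to a triple bond, H5 and H9 leave as `[H][H]`, and the ring remains as `O=C[C:2]1=[CH:9]C1`, in which C2-C9 rises to a double bond. The whole change is `O=C[C:2]1([CH:5]=[O:1])C[CH2:9]1>>[O+:1]#[C-:5].[H][H].O=C[C:2]1=[CH:9]C1`.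

The atoms H5, C5, C2, C9 and H9 make up a ring of five at the transition state, with O1 outside it. That leaves several things open. How many stages does the path have? Where on it does the transition state lie? How high is it? And how far have the four bonds come when it is reached?

Two conventions come before any value. For what follows, bond orders are Wiberg bond orders in the IAO basis. For the energies, barriers are counted from the minimum at the reactant end of the path; unless something else is named they are given in electronic energy, in the gas phase, at B3LYP-D3(BJ)/def2-SVP.

The number of stages is settled at once: the path has a single stage.

Now to the reactant end of the path. The things to look at there are the gap between the two hydrogens and the length of the bond that holds the formyl carbon to the ring. In the calculation, 2% into the stretch of the path in which the bonds change, the electronic energy at B3LYP-D3(BJ)/def2-SVP in the gas phase stands at 26.2 kcal/mol above the minimum at the reactant end of the path; H9-H5 is 1.98 Å long (bond order 0.01), C5-H5 is 1.13 Å long (0.89), C9-H9 is 1.10 Å long (0.94), C2-C5 is 1.78 Å long (0.83).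

Next comes the position of the top. Along this path, the transition state lies at 60% of the stretch of the path in which the bonds change. As for its character, judged by how far the bond changes have come, the transition state is late.

How do the changing bonds compare at that point? For the ring hydrogen and the formyl carbon, at the transition state, C9-H9 and C2-C5 are about equally far along. With the new bond between the hydrogens included, C2-C5 and H9-H5 are about equally far along at the transition state.

How high is the top? The computed path has a barrier in electronic energy above the minimum at the reactant end of the path at B3LYP-D3(BJ)/def2-SVP in the gas phase that comes to 94.0 kcal/mol. A single-point energy on the same geometry yields a barrier in electronic energy above the minimum at the reactant end of the path at ωB97M-V/def2-TZVP//B3LYP-D3(BJ)/def2-SVP in the gas phase that comes to 96.4 kcal/mol.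

What remains is the product side of the top. Here the questions are how close the two hydrogens now stand to each other and what still links each of them, and C5, to the ring carbons. Past the saddle point, 75% into the stretch of the path in which the bonds change, the electronic energy at B3LYP-D3(BJ)/def2-SVP in the gas phase stands at 91.0 kcal/mol above the minimum at the reactant end of the path; H9-H5 is 0.78 Å long (bond order 0.85), C5-H5 is 2.02 Å long (0.08), C9-H9 is 1.88 Å long (0.11), C2-C5 is 2.24 Å long (0.19).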